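All the forecaster had in front of it was the drawn reaction, `C[CH:1](C)[C:8](N)(O)[CH:9]=O>>C[C:1](C)=[C:8](N)O.O=[CH2:9]`, and the list of bonds that change. It had no energy, no geometry and no bond order from any calculation. The drawing itself says a good deal. The starting material `C[CH:1](C)[C:8](N)(O)[CH:9]=O` carries an isopropyl group, an amino group, a hydroxyl group and an aldehyde group on one carbon, C8. H1 sits on C1, the central carbon of the isopropyl group, and C9 is the aldehyde carbon. In the step C1-H1 breaks, C9-H1 forms and C8-C9 breaks. What leaves is `[CH2:9]=O`, and what stays is `C[C:1](C)=[C:8](N)O`, in which C8-C1 rises to a double bond. At the transition state the reacting atoms C1, C8, C9 and H1 form a ring of four atoms.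

The forecaster reasoned that a hydrogen passing between two carbons inside so small a ring would have poor orbital overlap along its way. It expected the cost to be well above that of a transfer in which the hydrogen would land on the carbonyl oxygen. The forecaster thought that the methyl groups on C1 and the amino and hydroxyl groups on C8 would stabilise the new double bond. It judged that this help would not remove the basic penalty of the four-centre transfer, so its barrier should stay high. For the geometry the forecaster pictured the hydrogen roughly midway between C1 and C9, and it expected the old bond to be stretched slightly less than the new bond was long. The forecaster argued that the breaking carbon-carbon bond would already be far along. From a nearly symmetric hydrogen and an advanced cleavage it concluded that the transition state would be central.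

Now to the optimised saddle point, which has a single imaginary frequency of 920i cm-1. Start with the hydrogen and its new partner: the structure shows C9-H1 measuring 1.22 Å at the transition state, against C9-H1 measuring 1.11 Å at the product end of the path. The blind forecast of 1.40 Å for C9-H1 at the transition state was 0.18 Å too long. On the side that the hydrogen is leaving, the geometry has C1-H1 measuring 1.68 Å, where the starting value was C1-H1 measuring 1.10 Å at the reactant end of the path. The blind forecast of 1.38 Å for C1-H1 at the transition state was 0.30 Å too short. The carbon-carbon bond that has to go is found as C8-C9 measuring 1.53 Å at the reactant end of the path and C8-C9 measuring 1.64 Å at the transition state.

Lengths are one way to see how far each bond has come; bond orders are the other. A word on terms: by bond order is meant the Wiberg bond order in the IAO basis, by charge the IAO charge, at B3LYP-D3(BJ)/def2-SVP. For the two bonds to hydrogen, C9-H1 has made 72% of its change in bond order at the transition state, and C1-H1 has made 77% of its change in bond order. For the cleavage, C8-C9 has made 21% of its change in bond order. The cleavage is thus less far along than the forecaster expected. Over the whole set, on average the three forming and breaking bonds stand at 57% of their change in bond order. On where the saddle point lies along the way, the blind forecast that the transition state would be central holds: the saddle point is central.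

What remains is the price of the step. For the energies, barriers are counted from the minimum at the reactant end of the path; unless something else is named they are given in electronic energy, in the gas phase, at M06-2X/def2-TZVP//B3LYP-D3(BJ)/def2-SVP. The fragmentation itself comes with a reaction energy of 23.8 kcal/mol in electronic energy between the minima at the two ends of the path at M06-2X/def2-TZVP//B3LYP-D3(BJ)/def2-SVP in the gas phase. The climb to the four-membered ring comes out as a barrier of 63.7 kcal/mol in electronic energy above the minimum at the reactant end of the path at M06-2X/def2-TZVP//B3LYP-D3(BJ)/def2-SVP in the gas phase. Against that number, the blind forecast of 68.0 kcal/mol for the barrier in electronic energy above the minimum at the reactant end of the path at M06-2X/def2-TZVP//B3LYP-D3(BJ)/def2-SVP in the gas phase was 4.3 kcal/mol too high.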